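You have two molecules in front of you; look at the groups on their reacting atoms: `[CH:3]#[N+:8][NH-:6].CCC[CH:9]=[CH2:7]>>CCC[C@H:9]1[CH:3]=[N:8][NH:6][CH2:7]1`. The step drawn here, read from left to right, is a 1,3-dipolar cycloaddition of a nitrile imine to an alkene. What does the nitrile imine `[CH:3]#[N+:8][NH-:6]` carry? C3 bears one hydrogen and is triply bonded to N8, which has the formal positive charge; N6 has the formal negative charge and one hydrogen. And the alkene `[CH2:7]=[CH:9]CCC`? C9 carries a propyl chain and one hydrogen, while C7 is a methylene end. Which bonds change? C3-C9 forms, N6-C7 forms, and a five-membered ring closes in `CCC[C@H:9]1[CH:3]=[N:8][NH:6][CH2:7]1`. C9-C7 drops to a single bond, and C3-N8 is drawn double in the product. That product carries neither formal charge, and C9 is drawn there as a stereocentre. Every barrier here is an electronic energy at B3LYP-D3(BJ)/def2-SVP; the zero of every barrier is the separated molecules; every structure stays as optimised in the gas phase; a solvent model changes the energy alone. This step's barrier stands at 5.9 kcal/mol in the gas phase and at 8.2 kcal/mol in a conductor-like polarizable continuum model of acetonitrile: the change of medium shifts the barrier by +2.3 kcal/mol. Taking the 217 counted steps of the class together, the shifts centre on a median of +2.2 kcal/mol, with eight of ten inside +1.4 kcal/mol to +3.0 kcal/mol; this step is one of the counted; it lies within that span. Turning to a further step of this class, the barrier in the conductor-like model of acetonitrile is estimated as the one in the gas phase plus 2.2 kcal/mol; the margin on that is 0.8 kcal/mol, the farthest that the span runs from its median; no error of a continuum model is in that margin, only the spread of the shift. Worked through for this step, 5.9 kcal/mol plus 2.2 kcal/mol equals 8.1 kcal/mol; in the conductor-like model of acetonitrile the calculation finds 8.2 kcal/mol, so that 0.1 kcal/mol lies between the two, inside the margin; the barrier in the gas phase, left as it is, lies 2.3 kcal/mol from the value computed in the conductor-like model of acetonitrile.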